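`C[B:8](C)[CH2:5][C:1](c1cccc(F)c1)=[O:2]`

Two methyl groups sit on the boron atom B8, and a meta-fluorophenyl ring sits on the carbonyl carbon C1, in the reaction `C[B:8](C)[CH2:5][C:1](c1cccc(F)c1)=[O:2]>>C[B:8](C)[O:2][C:1](c1cccc(F)c1)=[CH2:5]`. The step drawn here, read from left to right, is a 1,3-shift of boron from carbon to oxygen in an alpha-boryl ketone.

The reactant `C[B:8](C)[CH2:5][C:1](=[O:2])c1cccc(F)c1` is a single neutral molecule, and no atom in it carries a formal charge. B8 has three carbon neighbours: its two methyl groups and the methylene carbon C5. C5 bears two hydrogens and links B8 to C1, so the four reacting atoms form the chain B8, C5, C1, O2. C1 also has three neighbours: C5, the doubly bonded O2 and a carbon of the aromatic ring. O2 is terminal in the reactant, bonded to C1 alone. The fluorine stands on the ring in the meta position relative to the ring carbon that carries C1. Neither the ring atoms nor the fluorine are among the labelled atoms, and no bond of the ring changes in this step. The two methyl groups stay on boron on both sides of the reaction, and the two hydrogens stay on C5.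

Four bonds change between the labelled atoms. B8-O2 forms and B8-C5 breaks. C5-C1 rises to a double bond, and C1-O2 drops to a single bond. The product `[CH2:5]=[C:1]([O:2][B:8](C)C)c1cccc(F)c1` is an isomer of the reactant, and it is also neutral. What is new in it is a terminal methylene group at C5, double-bonded to C1, and an oxygen O2 that bridges C1 and B8.

Barriers from the reactant at its lowest located minimum, in electronic energy, in the gas phase, on geometries optimised at B3LYP-D3(BJ)/def2-SVP. At M06-2X/def2-TZVP this step's barrier is 8.2 kcal/mol, at ωB97M-V/def2-TZVP 8.7 kcal/mol: a move by +0.5 kcal/mol. For that change the class's median is +0.5 kcal/mol over 50 steps computed alike; eight of ten lie between +0.1 kcal/mol and +1.0 kcal/mol; this step lies inside that span. A small median move, +0.5 kcal/mol: what counts on a next step of this class computed alike is the allowance, 0.5 kcal/mol around the barrier at M06-2X/def2-TZVP with the median added: it held in eight of ten or more of these steps. For this step too the sum came within the allowance: 8.7 kcal/mol, 0.0 kcal/mol from its barrier at ωB97M-V/def2-TZVP; taken as it is, the barrier at M06-2X/def2-TZVP misses that at ωB97M-V/def2-TZVP by 0.5 kcal/mol; this step is itself among the 50 steps counted.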